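Both paths share one starting skeleton: a five-membered carbon ring with two ring double bonds, one saturated ring carbon that carries a dimethylsilyl group and a hydrogen, and a furan ring attached to a neighbouring ring carbon. In the labelled structure `C[SiH:9](C)[C@H:8]1[CH:2]=[CH:7][CH:4]=[C:6]1c1ccco1` the silyl-bearing carbon is C8. It is flanked by C2, which carries a hydrogen, and by C6, which carries the furan ring, and the ring runs C8, C2, C7, C4, C6. Both paths move the silicon from C8 to an adjacent ring carbon within the one molecule. In both, Si9-C8 breaks, C2-C7 and C4-C6 each drop to a single bond, and C7-C4 rises to a double bond.

The fork lies in the target of the silicon. On path 1, `C[SiH:9](C)[C@H:8]1[CH:2]=[CH:7][CH:4]=[C:6]1c1ccco1>>C[SiH:9](C)[C@@H:2]1[CH:8]=[C:6](c2ccco2)[CH:4]=[CH:7]1`, Si9-C2 forms and C8-C6 rises to a double bond. The silyl group lands on the carbon that carries a hydrogen, and the furan ring stays on a double-bonded carbon. On path 2, `C[SiH:9](C)[C@@H:8]1[CH:2]=[CH:7][CH:4]=[C:6]1c1ccco1>>C[SiH:9](C)[C@:6]1(c2ccco2)[CH:8]=[CH:2][CH:7]=[CH:4]1`, Si9-C6 forms and C8-C2 rises to a double bond. There C6 ends up carrying both the silyl group and the furan ring. The reactants drawn for the two paths are mirror images, and either enantiomer can take either path.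

Two matters are open. How far has each new silicon-carbon bond come at its transition state? And how high is the barrier to each target?

By bond order is meant the Wiberg bond order in the IAO basis, at B3LYP-D3(BJ)/def2-SVP. Along path 1, the computed change at the new bond to C2 is the one to follow: Si9-C2 has made 51% of its change in bond order at the transition state of path 1. Path 2 takes the silicon to C6, and Si9-C6 has made 51% of its change in bond order at the transition state of path 2.

Energies come next, and energies are given in electronic energy at ωB97M-V/def2-TZVP//B3LYP-D3(BJ)/def2-SVP in the gas phase, unless something else is named, and a barrier is counted from the reactant at its lowest located minimum. In the calculation, the barrier in electronic energy above the reactant at its lowest located minimum at ωB97M-V/def2-TZVP//B3LYP-D3(BJ)/def2-SVP in the gas phase on path 2, 14.8 kcal/mol, and that on path 1, 13.8 kcal/mol, are about the same. What separation does that leave between the two targets, C2 and C6? Here the barrier in electronic energy above the reactant at its lowest located minimum at ωB97M-V/def2-TZVP//B3LYP-D3(BJ)/def2-SVP in the gas phase of path 1 and that of path 2 lie 0.9 kcal/mol apart, which counts as about the same. Path 1 and path 2 lie too close to name a winner.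

What can be said of the two saddle points themselves? Set side by side in their bond changes, the two paths are about the same in the mean share of their change in bond order that the two forming and breaking bonds have made, the share of its change in bond order that Si9-C8 has made and the synchronicity, all at the transition state. Within path 1, the bond leaving C8 and the bond arriving at C2 can be compared directly: Si9-C8 and Si9-C2 are about equally far along at the transition state of path 1. Within path 2 the comparison runs between the bonds at C8 and C6: Si9-C8 and Si9-C6 are about equally far along at the transition state of path 2. As for the place of each saddle point along its path, the transition state is central in both paths.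

The product sides differ as drawn. Path 1 leaves the silyl group and a hydrogen on C2, with the furan ring on C6. Path 2 places the silyl group and the furan ring on the one carbon C6. How do these two product sides stand against the reactant? The reaction energy in electronic energy between the separate, relaxed molecules of the two sides at ωB97M-V/def2-TZVP//B3LYP-D3(BJ)/def2-SVP in the gas phase on path 2, 5.5 kcal/mol, is higher than that on path 1, 1.7 kcal/mol. A further pair of barriers belongs beside those already given: the barrier in electronic energy above the reactant at its lowest located minimum at B3LYP-D3(BJ)/def2-SVP in the gas phase on path 2, 17.5 kcal/mol, is higher than that on path 1, 15.9 kcal/mol.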